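Question: which bonds change in the step `C/[N:5]=[C:7](\C)[O:8][c:9]1cccc(F)c1>>C[N:5]([C:7](C)=[O:8])[c:9]1cccc(F)c1`, and what sits at the reacting atoms?

The step drawn here, read from left to right, is a Chapman rearrangement.

C9-N5 forms and C9-O8 breaks: the aryl carbon C9 passes from O8 to N5. Reactant and product are isomers. The reactant is an aryl imidate, in which N5 carries a methyl group and a double bond to C7, while C7 carries a second methyl group and O8. The atoms N5, C7, O8 and C9 form an open chain, with N5 and C9 at its two ends. C9 belongs to a six-membered benzene ring, and a fluorine stands on that ring meta to C9. Both ring positions next to C9 carry hydrogen. The product is an amide, in which N5 has three carbon neighbours: its methyl carbon, C7 and C9. O8-C7 rises to a double bond, and C7-N5 drops to a single bond.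

As its zero a barrier has the reactant at its lowest located minimum; barriers are told in electronic energy, at B3LYP-D3(BJ)/def2-SVP; nothing was optimised in a solvent model: the gas-phase geometries are kept, and the energy in such a model is computed on them as they are. For this step the calculation gives a barrier of 39.7 kcal/mol in the gas phase and of 36.0 kcal/mol in a conductor-like polarizable continuum model of acetonitrile, and the shift is -3.7 kcal/mol. Among the steps counted for the class, 151 in all, this change of medium moves the barrier by -2.1 kcal/mol in the median; -3.5 kcal/mol to -1.1 kcal/mol covers eight of ten steps; this step is one of the counted; it lies below that span. When a further step of the class is taken up, to get the barrier in the conductor-like model of acetonitrile, take 2.1 kcal/mol off the one in the gas phase; the margin on that is 1.4 kcal/mol, the farthest that the span runs from its median; such a margin leaves the continuum model's own error aside; at 1.4 kcal/mol the margin is over half of the median's 2.1 kcal/mol: the rule says which way the barrier shifts rather than how far. With this step's own numbers the rule reads 39.7 kcal/mol less 2.1 kcal/mol, or 37.6 kcal/mol; the calculation in the conductor-like model of acetonitrile gives 36.0 kcal/mol; the gap, 1.6 kcal/mol, lies outside the margin; the barrier in the gas phase, left as it is, lies 3.7 kcal/mol from the value computed in the conductor-like model of acetonitrile.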